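The 2-furyl member: `CC(C)/[CH:4]=[S+:9]/[O-:6].c1coc([CH:3]=[CH2:1])c1>>CC(C)[C@@H:4]1[S:9][O:6][C@H:3](c2ccco2)[CH2:1]1`. The 2-thienyl member: `CC(C)/[CH:4]=[S+:9]/[O-:6].c1csc([CH:3]=[CH2:1])c1>>CC(C)[C@H:4]1[S:9][O:6][C@@H:3](c2cccs2)[CH2:1]1`. Each of the two reactions drawn here, read from left to right, is a 1,3-dipolar cycloaddition of a sulfine (a thiocarbonyl oxide) to an alkene.

Both reactions start from the same sulfine. Its carbon C4 bears an isopropyl group and a hydrogen and is doubly bonded to the sulfur S9, and S9 carries the oxygen O6, with a formal positive charge drawn on S9 and a formal negative charge on O6. The partner in each reaction is an alkene with a methylene end, C1, doubly bonded to C3. Two bonds form in both reactions: C4-C1 and O6-C3. C4-S9 drops to a single bond, and C1-C3 drops to a single bond; no bond is drawn as broken. The one group that is changed is the group on C3. In the 2-furyl member it is a five-membered ring holding one oxygen, joined to C3 through the ring carbon next to that oxygen; in the 2-thienyl member it is the same ring with sulfur in place of that oxygen. This group sits on an atom that gains a bond. Each product is a saturated five-membered ring made of C4, S9, O6, C3 and C1, with the isopropyl group on C4 and the ring substituent on C3.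

No structure is optimised anew in the solvent model: the geometries are the gas-phase ones; electronic energy and the level B3LYP-D3(BJ)/def2-SVP apply to every barrier here; the zero of both barriers is the separated molecules; which barrier is the lower is said only for gaps over 1.0 kcal/mol. In the gas phase one finds a barrier of 3.0 kcal/mol for the 2-furyl member and of 3.6 kcal/mol for the 2-thienyl member: the two lie 0.6 kcal/mol apart, too close to call. In a conductor-like polarizable continuum model of toluene the calculation gives 2.9 kcal/mol for the 2-furyl member and 4.1 kcal/mol for the 2-thienyl member; the gap is 1.2 kcal/mol, and the lower barrier is the 2-furyl member's. The change from the gas phase to the conductor-like model of toluene moves the 2-furyl member's barrier by -0.1 kcal/mol and the 2-thienyl member's by +0.5 kcal/mol: the gap (the 2-thienyl member's barrier less the 2-furyl member's) goes from +0.6 kcal/mol to +1.2 kcal/mol and so moves by 0.6 kcal/mol. Over 436 counted pairs, made of 356 reactions of this class, the same change of medium moves a barrier by 1.2 kcal/mol in the median and a pair's gap by 0.3 kcal/mol, sizes without sign; eight of ten gaps move by 0.6 kcal/mol or less; where the gap is called in the gas phase, in 297 pairs, the order holds in the conductor-like model of toluene in 272, turns in none and is too close to call in 25; this pair is among those counted. If a further pair of this class is in question, the gap in the conductor-like model of toluene is estimated as the gap in the gas phase, plus or minus 0.6 kcal/mol in eight cases of ten; the barriers themselves move at least twice as far: 1.2 kcal/mol in the median against 0.3 kcal/mol; how true the continuum model is lies outside these numbers. For this pair the gap's move is 0.6 kcal/mol: within the 0.6 kcal/mol that covers eight cases of ten; the order of the two is too close to call in the gas phase and called in the conductor-like model of toluene, with the 2-furyl member the lower.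

How often such an estimate holds was counted on some computed cases of the class; for further cases it may hold less often.

A basis as small as def2-SVP describes oxidised sulfur poorly. The gas-phase barriers are better taken from ωB97M-V/def2-TZVP, which on the same geometries gives 13.9 kcal/mol for the 2-furyl member and 16.1 kcal/mol for the 2-thienyl member. By those values the 2-furyl member has the lower barrier.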